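`CC/[CH:3]=[CH:5]/COC/[CH:7]=[CH:4]/[CH:9]=[CH2:1]`

I start with the bonds. C1-C3 forms. C7-C5 forms. These two new bonds tie the diene end of the chain to the alkene end. C1-C9 drops to a single bond. C4-C7 drops to a single bond. C3-C5 drops to a single bond. C9-C4 rises to a double bond.

Now the whole molecule. The reactant is `CC/[CH:3]=[CH:5]/COC/[CH:7]=[CH:4]/[CH:9]=[CH2:1]`. One chain holds both reacting parts, with an ether oxygen in the tether. C7 and C5 each carry a methylene group, and both methylene groups sit on that oxygen. Closing C7-C5 therefore makes a five-membered ring with the oxygen in it. The carbons C1, C9, C4, C7, C5 and C3 end up in a six-membered ring. The product is `CC[C@H:3]1[CH2:1][CH:9]=[CH:4][C@H:7]2COC[C@@H:5]21`, two fused rings with an ethyl group on C3. The calculation finds a saddle point of trans shape.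

The saddle point and the minima on both sides were optimised at B3LYP-D3(BJ)/def2-SVP. Every other level is a single point on those geometries.

What is open? How high is the barrier at the geometry's own level? What does each of the other levels give for it? By how much does each differ from the geometry's own?

I need a convention before any energy: energies are given in electronic energy at B3LYP-D3(BJ)/def2-SVP in the gas phase, unless something else is named, and a barrier is counted from the reactant at its lowest located minimum.

Barriers now, one level at a time. At the geometry's own level, the step has a barrier of 24.7 kcal/mol in electronic energy above the reactant at its lowest located minimum at B3LYP-D3(BJ)/def2-SVP in the gas phase. Next I take the other level that carries the same functional name and find a barrier of 31.6 kcal/mol in electronic energy above the reactant at its lowest located minimum at B3LYP/6-31G(d)//B3LYP-D3(BJ)/def2-SVP in the gas phase. Then the two range-separated levels. One of them yields a barrier of 29.2 kcal/mol in electronic energy above the reactant at its lowest located minimum at ωB97X-D/6-311+G(d,p)//B3LYP-D3(BJ)/def2-SVP in the gas phase. The other comes out with a barrier of 30.2 kcal/mol in electronic energy above the reactant at its lowest located minimum at ωB97X-D/def2-TZVP//B3LYP-D3(BJ)/def2-SVP in the gas phase.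

Reaction energies get their own turn. The geometry's own level has a reaction energy of -31.5 kcal/mol in electronic energy between the separate, relaxed molecules of the two sides at B3LYP-D3(BJ)/def2-SVP in the gas phase. Then I read a reaction energy of -25.6 kcal/mol in electronic energy between the separate, relaxed molecules of the two sides at B3LYP/6-31G(d)//B3LYP-D3(BJ)/def2-SVP in the gas phase. After it stands a reaction energy of -36.3 kcal/mol in electronic energy between the separate, relaxed molecules of the two sides at ωB97X-D/6-311+G(d,p)//B3LYP-D3(BJ)/def2-SVP in the gas phase. The remaining level has a reaction energy of -35.1 kcal/mol in electronic energy between the separate, relaxed molecules of the two sides at ωB97X-D/def2-TZVP//B3LYP-D3(BJ)/def2-SVP in the gas phase.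

Now the shifts, in the same order. Going from B3LYP-D3(BJ)/def2-SVP to B3LYP/6-31G(d)//B3LYP-D3(BJ)/def2-SVP, in electronic energy in the gas phase, raises the barrier, counted from the reactant at its lowest located minimum, by 6.9 kcal/mol. Going from B3LYP-D3(BJ)/def2-SVP to ωB97X-D/6-311+G(d,p)//B3LYP-D3(BJ)/def2-SVP, in electronic energy in the gas phase, raises the barrier, counted from the reactant at its lowest located minimum, by 4.5 kcal/mol. Going from B3LYP-D3(BJ)/def2-SVP to ωB97X-D/def2-TZVP//B3LYP-D3(BJ)/def2-SVP, in electronic energy in the gas phase, raises the barrier, counted from the reactant at its lowest located minimum, by 5.5 kcal/mol.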